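Look at the groups on the reacting atoms in `[H]/N=[CH:3]/[O:8][CH:2]=O>>N=[CH2:3].O=[C:2]=[O:8]`: C3 carries a doubly bonded nitrogen, and O8 links it to C2, which carries a carbonyl oxygen and H2. What changes in this step is this: a carbon-hydrogen bond forms, a carbon-hydrogen bond breaks, a carbon-oxygen bond breaks and a carbon-oxygen single bond becomes a double bond; the class of this step holds steps that start from one molecule, taken from two public data sets and computed anew, that share one pattern of such changes with it. The class takes in which changing bonds share an atom and leaves out all else in a structure; in size the members go up to 9 non-hydrogen atoms. What are you looking at on the left? One open chain of five non-hydrogen atoms with three hydrogens. C2 is the carbon of a formyl group, and H2 is its hydrogen. C3 is an imine carbon with a hydrogen of its own, and the nitrogen at the end of the chain bears a hydrogen as well. O8 is a single-bonded oxygen with two carbon neighbours, C2 and C3. Which bonds have to change? Read the two sides against each other. H2 stands on C2 on the left and on C3 on the right: C2-H2 breaks and C3-H2 forms. C3-O8 breaks, and the chain parts into two molecules. O8-C2 rises to a double bond. What do the reacting atoms form at the saddle point? A ring of four atoms: C3, O8, C2 and H2. And what is new on the right? C3 now bears two hydrogens beside its nitrogen: that is methanimine. C2 now bears two doubly bonded oxygens: that is carbon dioxide. Both barriers count from the minimum at the reactant end of the path, at B3LYP-D3(BJ)/def2-SVP, with geometries and harmonic frequencies of that level, as an ideal gas at 298.15 K and 1 atm; in this class one molecule passes through the saddle point. A free energy of activation holds more than the electronic barrier: the changes in zero-point energy and thermal enthalpy, and the entropy change times minus the temperature. A correction of -4.0 kcal/mol leads from this step's barrier of 67.1 kcal/mol in electronic energy to 63.1 kcal/mol in free energy. Counted over 63 of the class's steps, the correction has a median of -4.1 kcal/mol; the middle four fifths reach from -5.7 kcal/mol to -2.8 kcal/mol; the step told here lies inside that range. To estimate a further step of this class, take 4.1 kcal/mol off its electronic barrier and expect to be within 1.6 kcal/mol, as for at least four in five counted steps. Checked on this step itself: 63.0 kcal/mol from the rule, 63.1 kcal/mol from the calculation, a distance of 0.1 kcal/mol, inside the margin.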